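On the left of `C1[C@H]2O[CH2:6][C@@:1]12[OH:9]>>C1[C@@H](O[CH3:6])[C:1]1=[O:9]`, a hydroxyl group sits on C1, and that same carbon is bonded to C6, a methylene group whose other neighbour is the ring oxygen. Its class: steps of two public data sets, computed anew, in which bonds between the same elements form, break and change their order in the same pattern.

The reactant `[OH:9][C@@:1]12[CH2:6]O[C@@H]1C2` is a bicyclic alcohol with five ring atoms: four carbons and one oxygen. A three-membered ring of carbon atoms and a four-membered ring share one carbon-carbon bond. The three-membered ring holds C1, an unlabelled methylene carbon and an unlabelled methine carbon. The four-membered ring holds C1, C6, the ring oxygen and that same methine carbon. C1 bears no hydrogen: its four bonds go to O9, C6 and the two other carbons of the three-membered ring. C6 bears two hydrogens. O9 bears H9, the one hydrogen on oxygen in the molecule. The methine carbon next to C1 bears one hydrogen and the ring oxygen.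

In this step H9 passes from O9 to C6: the O9-H9 bond breaks and the C6-H9 bond forms. The C1-C6 bond breaks as well, and the four-membered ring opens there. The O9-C1 bond rises to a double bond. C1, C6, H9 and O9 are the reacting atoms, and at the saddle point they form a ring of four atoms.

The product `[CH3:6]O[C@@H]1C[C:1]1=[O:9]` is a cyclopropanone: C1 is now a carbonyl carbon with O9 as its oxygen, and C6 is the methyl end of a methoxy group on the carbon next to C1.

On geometries from B3LYP-D3(BJ)/def2-SVP throughout: electronic energies in the gas phase, with barriers from the minimum at the reactant end of the path. This step's barrier is 86.9 kcal/mol at M06-2X/def2-TZVP and 86.2 kcal/mol at ωB97M-V/def2-TZVP: it moves by -0.7 kcal/mol. Over 194 steps of the class, computed alike, that change has a median of -0.3 kcal/mol; its middle eight tenths run from -1.2 kcal/mol to 0.0 kcal/mol: this step lies inside that span. The class's median move, -0.3 kcal/mol, is small: what counts on a next step of this class computed alike is the allowance: the barrier at M06-2X/def2-TZVP with the median added came within 0.9 kcal/mol of the barrier at ωB97M-V/def2-TZVP in eight of ten or more of these steps. This step's own sum, 86.6 kcal/mol, misses its barrier at ωB97M-V/def2-TZVP by 0.4 kcal/mol: within the allowance; taken as it is, the barrier at M06-2X/def2-TZVP misses that at ωB97M-V/def2-TZVP by 0.7 kcal/mol; this step is itself among the 194 steps counted.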